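`[CoH:1]<-1(<-[C-]#[O+])(<-[C-]#[O+])(<-[CH:4](C[C@@]2(O[C@@H](n3ccc(=O)[nH]c3=O)[C@@H]([C@@H]2O)O)CO)=[CH2:3]1)<-[P:5](c1ccccc1)(c1ccccc1)c1ccccc1`

The organic partner is a uracil nucleoside with an allyl arm on its sugar ring, and the alkene end of that arm, C4-C3, sits side-on on Co1. The ring carbon holding the arm also holds a hydroxymethyl group, two other ring carbons hold hydroxyl groups, and uracil joins the ring through a nitrogen. The step runs: `[CoH:1]<-1(<-[C-]#[O+])(<-[C-]#[O+])(<-[CH:4](C[C@@]2(O[C@@H](n3ccc(=O)[nH]c3=O)[C@@H]([C@@H]2O)O)CO)=[CH2:3]1)<-[P:5](c1ccccc1)(c1ccccc1)c1ccccc1>>[Co:1](<-[C-]#[O+])(<-[C-]#[O+])([CH2:3][CH2:4]C[C@@]1(O[C@H]([C@@H]([C@@H]1O)O)n1c(=O)[nH]c(cc1)=O)CO)<-[P:5](c1ccccc1)(c1ccccc1)c1ccccc1`. The step is a hydride shift from cobalt to the inner carbon of a bound alkene. Arrows in the drawing mark ligand atoms that lend electrons to the metal, and arrows from neighbouring carbons stand together for one side-on hold. In the starting complex Co1 holds triphenylphosphine and two carbon monoxide ligands. The energies and geometries were produced by a neural network potential named OrbMol v2; OrbMol v2 aims to copy ωB97M-V/def2-TZVPD, and a small network trained at this level on similar steps corrected energies and geometries alike. The complex was computed as a singlet at all three points.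

The forecaster had the drawing, the kind of step, the method and a note on the starting form, and no number. The forecaster read the start as an electron-rich metal hydride and reasoned that the donor phosphine loosened Co1-H1 a little. It judged that H1 sat apart from the alkene, and that the alkene had to turn and the ligands shuffle before C3, C4, Co1 and H1 could share a plane, at some cost in back-donation. It reasoned that the insertion itself was easy, as hydrogen migrates without directional demands, and it expected an agostic contact to support the unsaturated alkyl. It expected C4, carrying the bulky chain, to take the hydrogen while the unhindered C3 stayed on the crowded metal. The forecaster treated the hydroxyl and uracil groups mainly as spectators. It pictured a tight saddle point with H1 still near the metal, and it settled on a moderate barrier.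

Now the calculation. The scale is gas-phase electronic energy, from the first minimum. The step takes a climb of 6.7 kcal/mol to the saddle point. The barrier belongs to one initial conformer. On the barrier the forecaster said 12.0 kcal/mol, which is 5.3 kcal/mol too high. End minus start comes to -0.3 kcal/mol, and the two count as level. Zero-point energy is missing from the electronic energies, and a hydrogen moves in this step.

On to the geometry. C4-H1 forms, and Co1-H1 and Co1-C4 pass into an agostic contact. Where does the hydrogen stand on its way over? C4-H1 is 1.61 Å at the saddle and 1.17 Å at the end. The guess for C4-H1 at the transition state, 1.70 Å, turned out 0.09 Å too long. And how does the metal let go? Co1-H1 is 1.46 Å at the start, 1.49 Å at the transition state and 1.74 Å at the end. For Co1-H1 at the transition state the guess was 1.53 Å, 0.04 Å too long. At the saddle point Co1-C4 comes to 2.10 Å; it is 2.11 Å at the start and 2.23 Å at the end. At the end H1 and C4 are held by Co1 in an agostic contact, which the drawing leaves out. What about the alkene carbons? C4-C3 stands at 1.41 Å at the transition state, against 1.39 Å at the start and 1.50 Å at the end. Co1-C3 goes from 2.05 Å in the transition structure to 1.96 Å at the end. For the sketch in my notes: the angle C3-Co1-H1 is 84° in the transition structure, and the angle Co1-H1-C4 is 85° at the saddle. At the start the alkene lies across the line from Co1 to H1, and at the transition state it is still partly turned. On Co1, P5 starts opposite H1, and at the end it stands beside H1.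

Last, the fine print for my notes. Forms with the ligands rearranged were not computed. No other reactive group of the molecule was tested. The other steps of the cycle were left out. Which carbon ends on cobalt was set by the drawing and not found by the calculation.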